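`C1CCCCC[CH:3]1[C:4](=[O:1])[NH:2][c:7]1c(n(c(c[cH:6]1)C)Cc1ccc(F)cc1)=O`

The molecule has a pyridone ring at its centre. A methyl group sits on the carbon next to the ring nitrogen, and that nitrogen carries a methylene link out to a para-fluorophenyl ring. C7 of the pyridone, beside the ring carbonyl, holds N2. N2 carries H2 and the carbonyl carbon C4, and C4 bears O1 and connects through C3 to a cycloheptane ring. Here it is: `C1CCCCC[CH:3]1[C:4](=[O:1])[NH:2][c:7]1c(n(c(c[cH:6]1)C)Cc1ccc(F)cc1)=O` The moving part is C4-N2, the link between the carbonyl carbon and the amide nitrogen. What happens here is a turn around the bond from carbon to nitrogen in an N-aryl amide. H2 and C7 trade places: H2 is on the side of O1 in the form it leaves, C7 in the form it reaches. The origin of both geometries and energies is a neural network potential, OrbMol v2. The forecast retold here came from a forecaster who saw the kind of step, the drawing and a short note on the start, and no number.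

The forecaster reasoned that the start, with H2 on the side of O1, was the less favoured cis form of a secondary amide, with C7 next to the cycloheptyl ring and the pyridone forced out of the amide plane at a cost in conjugation. The end, the forecaster judged, was the usual trans arrangement, in which the whole amide could lie flat with the pyridone. There H2 kept its short contact with the neighbouring ring carbonyl, the hydrogen on C6 could touch O1 weakly, and the ring on C3 faced only H2, which led the forecaster to put the end clearly below the start, by more than a simple amide gains. The barrier, in this thinking, came from breaking the overlap of the nitrogen lone pair with the carbonyl. The aryl group competed for that lone pair and trimmed the cost a little, the contact between H2 and the pyridone could partly survive at the saddle, and the climb began from the already raised cis form. At the saddle the forecaster pictured C4-N2 losing its partial double character and stretching, with the nitrogen pyramidalized.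

Now the calculation, starting with the torsions. In the form it leaves the dihedral angle O1-C4-N2-H2 is about 20°, at the transition state 66°, in the form it reaches about 180°. The torsion angle O1-C4-N2-C7 is about 175° in the form it leaves, -64° at the saddle point and about 5° in the form it reaches. At the transition state both groups on N2 lean toward O1, one on each face of the carbonyl plane. Next, the axis itself. C4-N2 passes from 1.38 Å in the form it leaves to 1.45 Å at the saddle point and to 1.37 Å in the form it reaches. For the axis at the saddle point the guess stood at 1.44 Å, 0.01 Å too short. The sum of the three bond angles at N2 reads about 340° at the saddle, against 357° in the form it leaves and 360° in the form it reaches. C4-O1 goes from 1.21 Å through 1.20 Å at the saddle to 1.22 Å. At the transition state C4-C3 reads 1.51 Å; it is 1.52 Å in the form it leaves and 1.53 Å in the form it reaches. OrbMol v2 imitates ωB97M-V in def2-TZVPD. C7-N2 turns as well on the way. At the saddle point the twist about C7-N2 (zero when flat) comes to about 30°; it is about 55° in the form it leaves and about 5° in the form it reaches. Gas-phase electronic energy is meant, measured from the starting minimum, save where noted. The calculation lands on a 10.4 kcal/mol barrier in electronic energy. A single starting conformer stands behind the barrier. The guess of 12.5 kcal/mol for the barrier in electronic energy turned out 2.1 kcal/mol too high. The second minimum sits 7.0 kcal/mol below the first in electronic energy. On the end minus the start in electronic energy the forecaster named -5.5 kcal/mol, which is 1.5 kcal/mol too high. The same saddle sets a barrier of 17.4 kcal/mol in electronic energy for the way back. Thermal terms give 9.9 kcal/mol as the free energy of activation at 298 K and one atmosphere (low modes treated after Grimme). In free energy at 298 K the end lies at -7.2 kcal/mol against the start. Only one of the two ways over the top was computed.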